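`N#CC[C:2](CC#N)=[S+:8][O-:1].c1coc([C:7]#[CH:9])n1>>N#CC[C:2]1(CC#N)[S:8][O:1][C:7](c2ncco2)=[CH:9]1`

`N#CC[C:2](CC#N)=[S+:8][O-:1].FC(F)(F)[C:7]#[CH:9]>>N#CC[C:2]1(CC#N)[S:8][O:1][C:7](C(F)(F)F)=[CH:9]1`

The pair shown is made of two reactions of a single class: from left to right as drawn, a 1,3-dipolar cycloaddition of a sulfine (a thiocarbonyl oxide) to an alkyne each time.

One group is all that separates the two drawings: C7 carries an oxazol-2-yl ring in the oxazol-2-yl member and a trifluoromethyl group in the trifluoromethyl member. The left-hand side of each reaction is two molecules. One is the sulfine, whose carbon C2 holds two cyanomethyl groups and is double-bonded to S8; S8 bears a positive formal charge and its oxygen O1 a negative one. The other is a terminal alkyne, C7 triple-bonded to C9, with hydrogen on C9 and the varied group on C7. The right-hand side of each reaction is one molecule, built round a five-membered ring that runs C2, S8, O1, C7, C9 and back to C2. The new bonds are two: C2-C9 forms and O1-C7 forms. C2-S8 drops to a single bond, and C9-C7 drops to a double bond. The formal charges on S8 and O1 are gone. The varied group stands directly on C7, an atom whose bonds change, on the left-hand side and on the right-hand side alike. On the left, C7 is bonded to C9 among the reacting atoms; on the right, it is bonded to O1 as well. The oxazol-2-yl ring is joined to C7 through the carbon between its oxygen and nitrogen, and the trifluoromethyl group through its carbon; the atoms beyond that attachment lie further off.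

For both members the reaction energy is taken between the separate, relaxed molecules of the two sides, right-hand side less left-hand side; reaction energies are ranked with their signs, the more negative being the lower, and not ranked at 1.0 kcal/mol or less apart; structures are not part of the comparison: reactants and products are the gas-phase ones in both media; only the medium changes; the reaction energies stay electronic and at B3LYP-D3(BJ)/def2-SVP.

For the reaction energy in the gas phase the calculation returns -66.7 kcal/mol for the oxazol-2-yl member and -67.9 kcal/mol for the trifluoromethyl member; the trifluoromethyl member's reaction energy is the lower of the two, by 1.2 kcal/mol.

In a conductor-like polarizable continuum model of toluene, -63.8 kcal/mol is computed as the reaction energy of the oxazol-2-yl member, -65.5 kcal/mol as that of the trifluoromethyl member, so that the trifluoromethyl member lies 1.7 kcal/mol lower.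

The trifluoromethyl member's reaction energy less the oxazol-2-yl member's equals the energy of an exchange on paper, in which the trifluoromethyl member's reaction runs forwards and the oxazol-2-yl member's backwards.

The step from the gas phase to the conductor-like model of toluene changes the reaction energy of the oxazol-2-yl member by +2.9 kcal/mol and that of the trifluoromethyl member by +2.4 kcal/mol; the difference was -1.2 kcal/mol and becomes -1.7 kcal/mol: a change of 0.5 kcal/mol.

The count for this class covers 566 pairs built from 461 reactions: 0.3 kcal/mol is the median size of a difference's change, 2.5 kcal/mol that of a reaction energy's shift; in eight pairs out of ten the change is 0.5 kcal/mol or less; for the 435 pairs that can be ranked in the gas phase, the ranking in the conductor-like model of toluene is the same in 422, reversed in none and too close to call in 13; this pair was itself counted.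

For one more pair from the class, estimate the difference in the conductor-like model of toluene by the one in the gas phase; eight times out of ten the two lie within 0.5 kcal/mol; the ranking is kept in 422 of 435 ranked pairs; the 0.3 kcal/mol of a difference compares with 2.5 kcal/mol for a reaction energy on its own: at least double; agreement between the two settings is counted; the accuracy of the continuum model is a separate matter.

In this pair the difference changes by 0.5 kcal/mol, within the rule's 0.5 kcal/mol; the ranking is the same both times: the trifluoromethyl member lies lower in the gas phase and in the conductor-like model of toluene.

How often such an estimate holds was counted on some computed cases of the class; for further cases it may hold less often.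

A basis as small as def2-SVP describes oxidised sulfur poorly. B3LYP-D3(BJ)/def2-SVP puts the gas-phase reaction energies too low: on the same geometries ωB97M-V/def2-TZVP gives -56.3 kcal/mol for the oxazol-2-yl member and -57.0 kcal/mol for the trifluoromethyl member.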